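I start with the anion as drawn, `C[C:2](=O)[O:3][N-:5][C:1](=[O:8])[C:6](C)(C)c1ccco1`. N5 carries the negative charge. N5 has two neighbours, O3 and C1. O3 bears the acetyl group, whose carbonyl carbon is C2. C1 is a carbonyl carbon too, with O8 on it. Its other neighbour is C6. C6 holds two methyl groups and a furan ring. That is a quaternary carbon right beside the reacting centre. Good, I have the pieces in place.

Now I write the whole step: `C[C:2](=O)[O:3][N-:5][C:1](=[O:8])[C:6](C)(C)c1ccco1>>C[C:2](=O)[O-:3].C[C:6](C)(c1ccco1)[N:5]=[C:1]=[O:8]`.

As drawn, from left to right, this step is a Lossen rearrangement of an O-acyl hydroxamate anion to an isocyanate and a carboxylate ion.

I compare the two ends. C6 sits on C1 at the left and on N5 at the right. So C6-C1 breaks and C6-N5 forms. N5-O3 breaks as well. C1-N5 rises to a double bond. The furan ring looks the same on both sides. The negative charge stands on O3 at the right, in the acetate `CC(=O)[O-]`, and the neutral product is `CC(C)(N=C=O)c1ccco1`.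

That leaves my questions. How high is the saddle point between these two ends? From where do I count it? How does the number move when I change the level? What does the continuum medium do to it? And how far down does the path end?

I need a convention before I quote anything: unless something else is named, an energy here is an electronic energy at ωB97M-V/def2-TZVP on geometries from B3LYP-D3(BJ)/ma-def2-SVP (with p functions on hydrogen) in a conductor-like polarizable continuum model of water and a barrier is counted from the reactant at its lowest located minimum; the geometries were optimised in that medium too.

The calculation gives a barrier that comes to 31.8 kcal/mol above the reactant at its lowest located minimum, in electronic energy at ωB97M-V/def2-TZVP//B3LYP-D3(BJ)/ma-def2-SVP (with p functions on hydrogen) in a conductor-like polarizable continuum model of water.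

Now the starting point. One anion goes in, so I have one molecule to count from. The minimum at the reactant end of the path is a starting point of its own. Counted from there, I write down a barrier that comes to 31.8 kcal/mol above the minimum at the reactant end of the path, in electronic energy at ωB97M-V/def2-TZVP//B3LYP-D3(BJ)/ma-def2-SVP (with p functions on hydrogen) in a conductor-like polarizable continuum model of water.

I take the level next. In the calculation, keeping the structures of the saddle point and of the minima on both sides as B3LYP-D3(BJ)/ma-def2-SVP (with p functions on hydrogen) gave them, the barrier in electronic energy above the reactant at its lowest located minimum in a conductor-like polarizable continuum model of water is 24.0 kcal/mol at B3LYP-D3(BJ)/ma-def2-SVP (with p functions on hydrogen), 32.6 kcal/mol at M06-2X/def2-TZVP, 30.3 kcal/mol at ωB97X-D/def2-TZVP and 31.8 kcal/mol at ωB97M-V/def2-TZVP.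

Now the continuum media, one at a time. The calculation finds that going from the gas phase to a conductor-like polarizable continuum model of dichloromethane at B3LYP-D3(BJ)/ma-def2-SVP (with p functions on hydrogen), both on the geometries optimised in a conductor-like polarizable continuum model of water, in electronic energy, lowers the barrier, counted from the reactant at its lowest located minimum, by 1.6 kcal/mol. Next, going from the gas phase to a conductor-like polarizable continuum model of acetonitrile at B3LYP-D3(BJ)/ma-def2-SVP (with p functions on hydrogen), both on the geometries optimised in a conductor-like polarizable continuum model of water, in electronic energy, lowers the barrier, counted from the reactant at its lowest located minimum, by 2.0 kcal/mol. And going from the gas phase to a conductor-like polarizable continuum model of water at B3LYP-D3(BJ)/ma-def2-SVP (with p functions on hydrogen), both on the geometries optimised in a conductor-like polarizable continuum model of water, in electronic energy, lowers the barrier, counted from the reactant at its lowest located minimum, by 2.0 kcal/mol.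

Last question: where does the step lead?

The path ends with a reaction energy that comes to -30.4 kcal/mol between the minima at the two ends of the path, in electronic energy at ωB97M-V/def2-TZVP//B3LYP-D3(BJ)/ma-def2-SVP (with p functions on hydrogen) in a conductor-like polarizable continuum model of water.

The same path shows a reaction energy that comes to -35.5 kcal/mol between the minima at the two ends of the path, in electronic energy at B3LYP-D3(BJ)/ma-def2-SVP (with p functions on hydrogen) in a conductor-like polarizable continuum model of water.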